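I look at the step as drawn: `C[N+:6](=[CH2:8])[C-:3](C(F)(F)F)[C:4](C)=[O:5]>>C[N:6]1[CH2:8][O:5][C:4](C)=[C:3]1C(F)(F)F`. One bond has to form, C8-O5. No bond breaks. C8 is the methylene end of the N6-C8 double bond, and O5 is the carbonyl oxygen on C4. N6-C8 drops to a single bond. C4-O5 drops to a single bond. C3-C4 rises to a double bond. I trace the chain: C8, N6, C3, C4, O5. Its two ends join, so a ring closes. The product holds a five-membered ring. Now the formal charges. On the left N6 is plus and C3 is minus. On the right both atoms are neutral. The methyl group on N6, the trifluoromethyl group on C3 and the methyl group on C4 stay where they are. As drawn, from left to right, this step is a ring closure of an acyl azomethine ylide to a 4-oxazoline.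

The drawing stops there. It gives me connectivity and charges, and it holds no energy. So I ask. How high is the saddle point between these two minima? What happens to that height when the level of theory changes and the geometries stay put? How much energy separates the two ends of the path?

One saddle point can be quoted as several barriers, all correct. I fix my reference: the setting, unless another is named: electronic energy, ωB97M-V/def2-TZVP//B3LYP-D3(BJ)/def2-SVP, the gas phase, with a barrier measured from the reactant at its lowest located minimum. The saddle point comes out with a barrier of 1.9 kcal/mol above the reactant at its lowest located minimum, in electronic energy at ωB97M-V/def2-TZVP//B3LYP-D3(BJ)/def2-SVP in the gas phase. I note that and move on.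

Now the level of theory. What do the others give for this same saddle point? Keeping the structures of the saddle point and of the minima on both sides as B3LYP-D3(BJ)/def2-SVP gave them, the barrier in electronic energy above the reactant at its lowest located minimum in the gas phase is 4.4 kcal/mol at B3LYP-D3(BJ)/def2-SVP, 5.2 kcal/mol at M06-2X/6-31G(d), 3.2 kcal/mol at ωB97X-D/def2-SVP and 1.9 kcal/mol at ωB97M-V/def2-TZVP.

Two direct comparisons come next. Set against B3LYP-D3(BJ)/def2-SVP, M06-2X/6-31G(d)//B3LYP-D3(BJ)/def2-SVP moves the barrier, counted from the reactant at its lowest located minimum, by 0.8 kcal/mol: the two values count as about the same; both barriers are in electronic energy in the gas phase. Set against B3LYP-D3(BJ)/def2-SVP, ωB97X-D/def2-SVP//B3LYP-D3(BJ)/def2-SVP lowers the barrier, counted from the reactant at its lowest located minimum, by 1.2 kcal/mol; both barriers are in electronic energy in the gas phase.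

Last, I turn to where the step leads. The step has a reaction energy that comes to -10.7 kcal/mol between the minima at the two ends of the path, in electronic energy at B3LYP-D3(BJ)/def2-SVP in the gas phase. The step also has a reaction energy that comes to -17.8 kcal/mol between the minima at the two ends of the path, in electronic energy at ωB97M-V/def2-TZVP//B3LYP-D3(BJ)/def2-SVP in the gas phase.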